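`C[S@:2]([CH2:6][CH3:5])=[N:7]S(=O)(=O)C(F)F`

The sulfur S2 of the sulfilimine `[CH3:5][CH2:6][S@@:2](C)=[N:7]S(=O)(=O)C(F)F` carries a methyl group and an ethyl group, and a double bond joins it to N7. The ethyl group is attached through its methylene carbon C6, and its terminal methyl carbon C5 bears three hydrogens, among them the named H5. N7 has one further substituent, a sulfonyl group whose sulfur bears two oxygens and a difluoromethyl group. S2 is a stereocentre as drawn. The reaction is `C[S@:2]([CH2:6][CH3:5])=[N:7]S(=O)(=O)C(F)F>>[CH2:5]=[CH2:6].C[S:2][NH:7]S(=O)(=O)C(F)F`. As drawn, from left to right, this step is a syn elimination of a sulfilimine over five centres, the nitrogen taking the beta hydrogen, giving an alkene and a sulfenamide. Two bonds break, H5-C5 and C6-S2, and one bond forms, H5-N7. C5-C6 rises to a double bond, which makes the two former ethyl carbons the alkene `[CH2:5]=[CH2:6]`. The other product is the sulfenamide `C[S:2][NH:7]S(=O)(=O)C(F)F`. In it, S2 bears the methyl group and a single bond to N7, and N7 now bears the former H5 as well as the sulfonyl group. Measured from the reactant at its lowest located minimum, the two barriers share one level, B3LYP-D3(BJ)/def2-SVP in the gas phase, which also gave geometries and harmonic frequencies; in this class one molecule passes through the saddle point. At absolute zero the vibrations still hold energy, the zero-point energy; its change up to the saddle point corrects the electronic barrier. This step's barrier is 25.0 kcal/mol in electronic energy and 21.1 kcal/mol with zero-point energy: a correction of -3.9 kcal/mol. -3.7 kcal/mol is the median correction over 95 of the class's steps, and -3.9 kcal/mol to -3.5 kcal/mol holds four in five of them; the step told here lies at the lower end of that range. An estimate for a further step of the class: its electronic barrier with 3.7 kcal/mol taken off, give or take 0.2 kcal/mol; at least four counted steps in five bear that out. For this step the median correction gives 21.3 kcal/mol, the computed barrier 21.1 kcal/mol: a gap of 0.2 kcal/mol, inside the margin. B3LYP-D3(BJ)/def2-SVP puts this step's electronic barrier too low: on the same geometries ωB97M-V/def2-TZVP gives 36.9 kcal/mol.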